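Which groups sit on the reacting atoms as drawn in `N#Cc1cccc(-c2cccc(-[c:7]3[n:9][s:6][c:1](=O)[o:4]3)c2)c1>>N#Cc1cccc(-c2cccc([C:7]#[N+:9][S-:6])c2)c1.O=[C:1]=[O:4]`?

C7 bears a benzene ring, and that ring carries, at a meta position, a second benzene ring with a cyano group meta to the link between the two. C1 bears a carbonyl oxygen, doubly bonded and outside the ring. N9, S6 and O4 bear no group at all: N9 is joined to C7 and S6, S6 to N9 and C1, O4 to C1 and C7. The ring runs C7, N9, S6, C1, O4 and has five members.

As drawn, from left to right, this step is a loss of carbon dioxide from a 1,3,4-oxathiazol-2-one to a nitrile sulfide.

How many molecules stand on each side? One stands on the left, and two stand on the right. The far benzene ring and its cyano group carry no labels, and they appear unchanged on the right.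

Which bonds break? Two ring bonds break: C7-O4 and S6-C1. They share no atom, so the ring falls into two parts. One part holds C1, O4 and the carbonyl oxygen. The other holds C7, N9 and S6, with the aryl group still on C7. No bond forms between atoms that were apart in the reactant.

What is new in the products? In carbon dioxide, C1-O4 rises to a double bond, and C1 bears two doubly bonded oxygens. In the nitrile sulfide, C7-N9 is drawn as a triple bond, N9 bears a formal positive charge, and S6, now the end of the chain, bears a formal negative charge. The reactant is drawn with no formal charges.

Both barriers count from the reactant at its lowest located minimum, at B3LYP-D3(BJ)/def2-SVP, with geometries and harmonic frequencies of that level, as an ideal gas at 298.15 K and 1 atm; in this class one molecule passes through the saddle point. The Gibbs free energy of activation is the electronic barrier plus the changes in zero-point energy and thermal enthalpy, plus the entropy term, which is minus the temperature times the change in entropy. In electronic energy 34.0 kcal/mol, in free energy 30.8 kcal/mol: this reaction's correction comes to -3.2 kcal/mol. By itself the entropy term is -1.7 kcal/mol: on one molecule's way to the saddle point, translation and nearly all rotation stay as they were. 197 reactions of the class are counted: their median correction is -3.4 kcal/mol, and four of five run from -4.0 kcal/mol to -2.9 kcal/mol; here it lies inside that range. For a further reaction of the class: its electronic barrier less 3.4 kcal/mol, margin 0.6 kcal/mol: enough in at least four of five counted reactions. What the median correction gives here, 30.6 kcal/mol, misses the computed 30.8 kcal/mol by 0.2 kcal/mol: inside the margin. B3LYP-D3(BJ)/def2-SVP puts this step's electronic barrier too low: on the same geometries ωB97M-V/def2-TZVP gives 41.6 kcal/mol.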